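`[CH:5]#[N+:9][NH-:8].CC(=O)N[CH:6]=[CH2:2]`

Two bonds have to be made here: C5-C6 forms and N8-C2 forms. Nothing is cut outright. The three-atom partner `[CH:5]#[N+:9][NH-:8]` is drawn with a formal positive charge on N9 and a formal negative charge on N8, and it offers its two ends, C5 and N8. The other partner is the enamide `CC(=O)N[CH:6]=[CH2:2]`, where C6 carries the acetamido nitrogen and C2 is the plain methylene end. In the product `CC(=O)N[C@H:6]1[CH:5]=[N:9][NH:8][CH2:2]1` these atoms sit in a five-membered ring, with the amide nitrogen on C6. As drawn, C5-N9 drops to a double bond and C6-C2 drops to a single bond.

For somebody who wants to picture this ring closure, several questions are open. Do the bond changes come in one go or in separate episodes? Where along the path does the top of the hill lie? How high is it? And what do the two new bonds look like on either side of the top?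

Two conventions are needed for what comes next. On energies, unless something else is named, an energy here is an electronic energy at B3LYP-D3(BJ)/def2-SVP in the gas phase, and a barrier is counted from the complex of the two partners. On bonding, the bond orders are of Wiberg's kind, in the IAO basis.

Start on the reactant side of the path and look at the two gaps, from C5 across to C6 and from N8 across to C2. In the calculation, 24% into the stretch of the path in which the bonds change, the electronic energy at B3LYP-D3(BJ)/def2-SVP in the gas phase stands at 13.1 kcal/mol above the complex of the two partners; C5-C6 is 2.39 Å long (bond order 0.16), N8-C2 is 2.50 Å long (0.15).

The next thing to locate is the saddle point itself, where the reacting atoms form a ring of five atoms. On the computed path, the transition state comes at 36% of the stretch of the path in which the bonds change. In terms of bonding, judged by how far the bond changes have come, the transition state is early.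

How do the changes spread over the path? The answer is that along the path the bonds change in one stage. Each new bond has its own midpoint: C5-C6 reaches half of its change at 50% of the stretch of the path in which the bonds change, and N8-C2 reaches half of its change at 54% of that stretch.

Now move on toward the product side and look at the same two contacts again, with an eye on the energy as well. There, 77% into the stretch of the path in which the bonds change, the electronic energy at B3LYP-D3(BJ)/def2-SVP in the gas phase stands at 12.9 kcal/mol below the complex of the two partners; C5-C6 is 1.73 Å long (bond order 0.85), N8-C2 is 1.97 Å long (0.76).

That leaves the height of the hill, the number a synthetic chemist asks for at once. The path's own level of theory yields a barrier in electronic energy above the complex of the two partners at B3LYP-D3(BJ)/def2-SVP in the gas phase that comes to 14.5 kcal/mol. A second energy evaluation on the same geometries returns a barrier in electronic energy above the complex of the two partners at ωB97M-V/def2-TZVP//B3LYP-D3(BJ)/def2-SVP in the gas phase that comes to 14.9 kcal/mol.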